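The azide `N#CC[N:5]=[N+:6]=[N-:2]` carries a cyanomethyl group on N5; N6 stands in the middle of the chain, and N2 at the free end bears no substituent. In the cyclopropene `C[C:4]1=[CH:7]C1`, a three-membered ring, the double bond joins C4, which bears the methyl group, to C7, which bears a hydrogen. Both alkene carbons are also bonded to the methylene carbon of the ring. The two ends of the azide can meet the two ends of the double bond in two ways. One way, `N#CC[N:5]=[N+:6]=[N-:2].C[C:4]1=[CH:7]C1>>C[C@:4]12C[C@H:7]1[N:5](CC#N)[N:6]=[N:2]2`, forms N5-C7 and N2-C4, placing the methyl-bearing carbon at the terminal nitrogen and giving `C[C@]12C[C@H]1N(CC#N)N=N2`. The other way, `N#CC[N:5]=[N+:6]=[N-:2].C[C:4]1=[CH:7]C1>>C[C@:4]12C[C@H:7]1[N:2]=[N:6][N:5]2CC#N`, forms N5-C4 and N2-C7, placing the methyl-bearing carbon at the substituted nitrogen and giving `C[C@:4]12C[C@H:7]1[N:2]=[N:6][N:5]2CC#N`. On both paths N5-N6 drops to a single bond and C4-C7 drops to a single bond, and the three-membered ring stays in place beside a new five-membered ring of N5, N6, N2, C4 and C7.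

How far have the new bonds come when each path reaches its transition state? How high does each barrier stand, how far apart do the two barriers lie, and what differs between the two transition states?

For the bonds and atoms discussed from here on, the charges are IAO charges and the bond orders are of Wiberg's kind, in the IAO basis, at B3LYP-D3(BJ)/def2-SVP. Along the route that brings N2 to C4, the optimised saddle point, a ring of five reacting atoms, has 2.28 Å for N5-C7 and 2.26 Å for N2-C4 at the transition state of the methyl-bearing carbon at terminal nitrogen path. The route that brings N2 to C7 also passes through a ring of five reacting atoms, and its saddle point shows 2.31 Å for N5-C4 and 2.22 Å for N2-C7 at the transition state of the methyl-bearing carbon at substituted nitrogen path. As for where these saddle points stand, the transition state is early in both paths.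

How high are these two saddle points? What follows is electronic energy at ωB97M-V/def2-TZVP on geometries from B3LYP-D3(BJ)/def2-SVP in the gas phase wherever nothing else is named, with each barrier counted from the separated molecules. For the two routes, the barrier in electronic energy above the separated molecules at ωB97M-V/def2-TZVP//B3LYP-D3(BJ)/def2-SVP in the gas phase on the methyl-bearing carbon at substituted nitrogen path, 14.0 kcal/mol, and that on the methyl-bearing carbon at terminal nitrogen path, 14.7 kcal/mol, are about the same. The barrier in electronic energy above the separated molecules at ωB97M-V/def2-TZVP//B3LYP-D3(BJ)/def2-SVP in the gas phase of the methyl-bearing carbon at terminal nitrogen path and that of the methyl-bearing carbon at substituted nitrogen path lie 0.7 kcal/mol apart, which counts as about the same. As to a verdict, the methyl-bearing carbon at substituted nitrogen path and the methyl-bearing carbon at terminal nitrogen path lie too close to name a winner. On the product side, the reaction energy in electronic energy between the separate, relaxed molecules of the two sides at ωB97M-V/def2-TZVP//B3LYP-D3(BJ)/def2-SVP in the gas phase on the methyl-bearing carbon at substituted nitrogen path, -57.3 kcal/mol, and that on the methyl-bearing carbon at terminal nitrogen path, -57.4 kcal/mol, are about the same.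

What, then, sets the two saddle points apart? Begin with the new bonds. In the pair that joins N2 to C4, N5-C7 at the transition state of the methyl-bearing carbon at terminal nitrogen path, 2.28 Å, and N2-C4, 2.26 Å, are about the same, and at the transition state of the methyl-bearing carbon at terminal nitrogen path, N2-C4 and N5-C7 are about equally far along. For the pair that joins N2 to C7, N2-C7 at the transition state of the methyl-bearing carbon at substituted nitrogen path, 2.22 Å, is shorter than N5-C4, 2.31 Å.

Now the atoms. On the nitrogen ends, the two paths are about the same in the charge on N5 and the charge on N2, all at the transition state. The two alkene carbons remain to compare. With N2 bonding to C7, the saddle point has a charge of 0.05 e on C4 at the transition state of the methyl-bearing carbon at substituted nitrogen path and a charge of -0.18 e on C7. With N2 bonding to C4, the saddle point has a charge of 0.01 e on C4 at the transition state of the methyl-bearing carbon at terminal nitrogen path and a charge of -0.14 e on C7.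

The geometry calculations carry energies of their own. One of them is a barrier of 8.2 kcal/mol in electronic energy above the separated molecules at B3LYP-D3(BJ)/def2-SVP in the gas phase on the methyl-bearing carbon at substituted nitrogen path. Beside it stands a barrier of 9.2 kcal/mol in electronic energy above the separated molecules at B3LYP-D3(BJ)/def2-SVP in the gas phase on the methyl-bearing carbon at terminal nitrogen path.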